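Look at the groups on the reacting atoms in this drawing: `C/[N:4]=[N+:2](\C)[N-:5]C1CC1.CO[CH:8]=[CH2:3]>>CO[C@H:8]1[N:4](C)[N:2](C)[N:5](C2CC2)[CH2:3]1`. N4 and N2 each carry a methyl group, and N5 carries a cyclopropyl group. C8 carries a methoxy group, and C3 is a methylene end. N2 is drawn with the positive charge and N5 with the negative one.

As drawn, from left to right, this step is a 1,3-dipolar cycloaddition of an azimine to an alkene.

Partner A is `C/[N:4]=[N+:2](\C)[N-:5]C1CC1`, which bears N2, N4 and N5, and partner B is `[CH2:3]=[CH:8]OC`, which bears C3 and C8.

Which bonds have to form? N4-C8 forms and N5-C3 forms, and the new ring holds N2, N4, N5, C3 and C8. Which bonds have to break? None, as drawn: every link of the two molecules remains in the product. You can also see that C8-C3 drops to a single bond, and that N4-N2 drops to a single bond.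

Now, what would you expect from the structures alone? The forecaster reasoned that the methoxy oxygen polarizes partner B strongly. It pictured C3 as the nucleophilic end of that alkene. It reasoned that C3 would reach its nitrogen ahead of C8, and that positive character would gather on C8 meanwhile. So N5-C3 should be the shorter and more developed bond at the transition state, and N4-C8 should be the longer one. The forecaster judged azimines to be reactive dipoles, and it expected an enol ether to be a good partner for them.

Let us go to the saddle point. How long are the two forming bonds there? In the optimised structure you find 2.09 Å for N4-C8 and 2.14 Å for N5-C3 at the transition state. The forecast of 2.35 Å for N4-C8 turned out 0.26 Å too long. As for the other bond, the forecast of 2.10 Å for N5-C3 turned out 0.04 Å too short, which counts as a hit. Set those lengths beside the finished ring, with N4-C8 measuring 1.46 Å at the product end of the path and N5-C3 measuring 1.46 Å.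

Lengths are one measure, and you need a second. For what comes next, by bond order is meant the Wiberg bond order in the IAO basis, by charge the IAO charge, at B3LYP-D3(BJ)/def2-SVP. How far has each forming bond come? The bond order of N4-C8 at the transition state, 0.38, and that of N5-C3, 0.39, are about the same. Among the bonds already present you find a bond order of 1.43 for C8-C3 at the transition state, a bond order of 1.25 for N4-N2 and a bond order of 1.26 for N2-N5. The two forming bonds have made 39% of their change in bond order on average. The blind forecast that N5-C3 would be further along than N4-C8 at the transition state does not hold: N5-C3 and N4-C8 are about equally far along at the transition state.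

Where on the path does this saddle point lie? The transition state is early. And how do the bonds move along that path? Along the path the bonds change in one stage.

Which way round do the frontier orbitals sit? The gap from the HOMO of partner A to the LUMO of partner B at B3LYP-D3(BJ)/def2-SVP, 6.2 eV, is larger than the gap from the HOMO of partner B to the LUMO of partner A at B3LYP-D3(BJ)/def2-SVP, 5.5 eV.

How high is the climb to the saddle point? The level is ωB97M-V/def2-TZVP//B3LYP-D3(BJ)/def2-SVP in the gas phase, the energies are given in electronic energy and a barrier is counted from the complex of the two partners, unless something else is named. The path computed for this step runs through the exo saddle point. The calculation gives a barrier that comes to 20.1 kcal/mol above the complex of the two partners, in electronic energy at ωB97M-V/def2-TZVP//B3LYP-D3(BJ)/def2-SVP in the gas phase. The blind forecast of 16.0 kcal/mol for the barrier in electronic energy above the complex of the two partners at ωB97M-V/def2-TZVP//B3LYP-D3(BJ)/def2-SVP in the gas phase turned out 4.1 kcal/mol too low.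

What does it cost to bend each partner into shape? The electronic distortion energy of partner A at B3LYP-D3(BJ)/def2-SVP in the gas phase, 10.9 kcal/mol, and that of partner B, 10.3 kcal/mol, are about the same. Against that stands an electronic interaction energy of -14.6 kcal/mol between the two distorted partners at the transition state at B3LYP-D3(BJ)/def2-SVP in the gas phase.

And where does the step end? The path closes with a reaction energy of -32.9 kcal/mol between the minima at the two ends of the path, in electronic energy at ωB97M-V/def2-TZVP//B3LYP-D3(BJ)/def2-SVP in the gas phase.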